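Notes for later. Groups at the reacting atoms come straight off the drawing: `CC(=O)[N-:2][N+:1](C)=[CH2:8].Cl[C:3]#[CH:5]>>CC(=O)[N:2]1[N:1](C)[CH2:8][C:3](Cl)=[CH:5]1`. The step drawn here, read from left to right, is a 1,3-dipolar cycloaddition of an azomethine imine to an alkyne.

The left-hand molecule is an open chain of three reacting atoms, C8, N1 and N2. C8 is a methylene end with two hydrogens and nothing else on it. N1, in the middle, carries a methyl group and the formal positive charge, and it is double-bonded to C8. N2, at the other end, carries the formal negative charge and an acetyl group, so a carbonyl carbon sits right next to it. The carbonyl oxygen and the acetyl methyl carry no labels, and none of their bonds changes. The two charges sit on neighbouring atoms, and the molecule as a whole is neutral.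

The right-hand molecule is chloroacetylene, two reacting atoms joined by a triple bond. C3 bears the chlorine and C5 bears the one hydrogen. The two ends differ, so the drawing has to say which carbon pairs with which end of the chain. It does: C8 pairs with C3, the chlorine-bearing carbon, and N2 pairs with C5, the hydrogen-bearing carbon.

Four bonds change in the step. C8-C3 forms, a new carbon-carbon bond. N2-C5 forms, a new carbon-nitrogen bond. C8-N1 drops to a single bond. C3-C5 is a triple bond in the alkyne and a double bond in the product.

The product has a five-membered ring of N1, N2, C5, C3 and C8, with both nitrogens formally neutral. The chlorine now stands on a ring carbon of the double bond, and C8 is a ring methylene between N1 and C3.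

Counted from the separated molecules; in this class two molecules meet at the saddle point; all at B3LYP-D3(BJ)/def2-SVP, geometries and harmonic frequencies too, as ideal gases at 298.15 K and 1 atm each. The Gibbs free energy of activation is the electronic barrier plus the changes in zero-point energy and thermal enthalpy, plus the entropy term, which is minus the temperature times the change in entropy. In electronic energy 6.9 kcal/mol, in free energy 18.8 kcal/mol: this reaction's correction comes to +11.9 kcal/mol. Two molecules become one unit at the saddle point, so free motion turns into vibration: the entropy term alone comes to +11.7 kcal/mol. 54 reactions of the class are counted: their median correction is +13.2 kcal/mol, and four of five run from +11.7 kcal/mol to +15.0 kcal/mol; here it lies inside that range. What to try on a further reaction of the class: add 13.2 kcal/mol, allow a margin of 1.8 kcal/mol; at least four cases in five stayed inside that. Here: 6.9 kcal/mol plus 13.2 kcal/mol makes 20.1 kcal/mol, against 18.8 kcal/mol computed: 1.3 kcal/mol apart, inside the margin.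

How often such an estimate holds was counted on some computed cases of the class; for further cases it may hold less often.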